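`Brc1ccc([CH2:4][OH:9])cc1.C[N:5]=[CH2:8]`

Which of H4-C8, H9-N5, H4-C4 and O9-H9 are made and which are broken in `Brc1ccc([CH2:4][OH:9])cc1.C[N:5]=[CH2:8]>>Brc1ccc([CH:4]=[O:9])cc1.C[NH:5][CH3:8]`?

As drawn, from left to right, this step is an uncatalysed transfer of two hydrogens from an alcohol to an imine.

Good question, and the drawing answers it. H4-C8 and H9-N5 are the new bonds on the product side; H4-C4 and O9-H9 are gone. Let us take the left side atom by atom. The alcohol `[OH:9][CH2:4]c1ccc(Br)cc1` is a benzene ring with a bromine on one carbon and, on the carbon opposite, the group that reacts: C4 carries two hydrogens, one of them H4, and O9, and O9 carries H9. The imine `[CH2:8]=[N:5]C` has a methylene end, C8, double-bonded to N5, and N5 carries a methyl group. Now the two hydrogens: H4 passes from C4 to C8, and H9 passes from O9 to N5. On the right, C4-O9 rises to a double bond in the aldehyde `[O:9]=[CH:4]c1ccc(Br)cc1`, where C4 carries one hydrogen beside the ring. C8-N5 drops to a single bond in the amine `C[NH:5][CH3:8]`, dimethylamine: N5 carries the former H9 and two methyl groups, one of them the former methylene end C8, with the former H4 as its third hydrogen.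

Both levels are run on one set of geometries, from B3LYP-D3(BJ)/def2-SVP; the energies are electronic, in the gas phase; by reaction energy is meant the difference between the separate, relaxed molecules of the two sides. This step's reaction energy is -12.9 kcal/mol at B3LYP-D3(BJ)/def2-SVP and -10.0 kcal/mol at ωB97M-V/def2-TZVP: the reaction energy shifts by +2.9 kcal/mol. Over 168 counted steps of this class, the shift has a median of +1.7 kcal/mol, eight of ten from +0.2 kcal/mol to +2.8 kcal/mol; among those counted, this step lies over that span. On a further step of the class, the reaction energy at ωB97M-V/def2-TZVP is estimated as the one at B3LYP-D3(BJ)/def2-SVP plus 1.7 kcal/mol, usually to within 1.5 kcal/mol, as far as that span reaches from the median; that margin is on the change of level alone. Worked on this step, -12.9 kcal/mol plus 1.7 kcal/mol makes -11.2 kcal/mol; the calculation at ωB97M-V/def2-TZVP has -10.0 kcal/mol; the difference, 1.2 kcal/mol, is inside the margin; a step beyond the span's end nearer the median can still lie inside the margin, which is the span's longer side.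

How often such an estimate holds was counted on some computed cases of the class; for further cases it may hold less often.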